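The forecaster saw the drawn structures, the bonds that change, the level of theory, the medium and the question, and it saw no number from the calculation. The reaction as drawn is `C/[C:9](c1ccccc1Cl)=[S+:5]\[O-:7].N#C[C:2]#[C:4]C#N>>C[C@:9]1(c2ccccc2Cl)[S:5][O:7][C:4](C#N)=[C:2]1C#N`. The step drawn here, read from left to right, is a 1,3-dipolar cycloaddition of a sulfine (a thiocarbonyl oxide) to an alkyne. Partner A is `C/[C:9](=[S+:5]\[O-:7])c1ccccc1Cl`, which bears S5, O7 and C9, and partner B is `N#C[C:2]#[C:4]C#N`, which bears C2 and C4.

Reading the left side, C9 carries a methyl group and an ortho-chlorophenyl ring and is double-bonded to S5. S5 carries a formal positive charge and is single-bonded to O7, which carries a formal negative charge. In the other molecule, C2 and C4 are joined by a triple bond, and each carries a cyano group. Two bonds form, C9-C2 and O7-C4. The product has a five-membered ring of C9, S5, O7, C4 and C2. As drawn, C9-S5 drops to a single bond, and C2-C4 ends as a double bond.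

The forecaster reasoned that the two cyano groups would leave the alkyne electron-poor and low in its empty orbital. It reasoned that the filled orbital of the sulfine would feed that empty orbital and, probably mistakenly, that this filled orbital would sit mostly on sulfur and oxygen; in such a dipole the highest filled pi orbital lies mainly on the two ends, here carbon and oxygen. The forecaster concluded that the oxygen end would be the more nucleophilic one and would reach C4 ahead of the carbon end. It expected a shorter distance at O7-C4 and a longer one at C9-C2, and it expected the methyl group and the ring on C9 to hold that end back.

On the energy, the forecaster judged that the cyano groups would activate the alkyne well and that a sulfine would be a reasonably potent dipole. It expected some cost from losing the alkyne pi bond and from bending at the substituted carbon, and it expected the aryl and methyl groups to add a little more. The forecaster reasoned its way from these items to a single figure for the barrier. The forecaster reasoned that making two sigma bonds from a pi bond and a dipole would release plenty of energy. It concluded that the transition state should then come early, with both forming bonds still long.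

Now to the calculation. What follows is electronic energy at ωB97M-V/def2-TZVP on geometries from B3LYP-D3(BJ)/def2-SVP in the gas phase wherever nothing else is named, with each barrier counted from the complex of the two partners. For this step the calculation arrives at a barrier in electronic energy above the complex of the two partners at ωB97M-V/def2-TZVP//B3LYP-D3(BJ)/def2-SVP in the gas phase that comes to 22.1 kcal/mol. The blind forecast of 13.0 kcal/mol for the barrier in electronic energy above the complex of the two partners at ωB97M-V/def2-TZVP//B3LYP-D3(BJ)/def2-SVP in the gas phase was 9.1 kcal/mol too low. The same path ends with a reaction energy in electronic energy between the minima at the two ends of the path at ωB97M-V/def2-TZVP//B3LYP-D3(BJ)/def2-SVP in the gas phase that comes to -44.9 kcal/mol.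

Next comes the geometry, starting with the new carbon-carbon bond. The optimised saddle structure has a C9-C2 distance of 2.43 Å at the transition state. The forecast of 2.45 Å for C9-C2 was 0.02 Å too long, which counts as a hit. This bond then comes to a C9-C2 distance of 1.53 Å at the product end of the path.

The carbon-oxygen bond is the other one to look at, and the computed structure has an O7-C4 distance of 1.90 Å at the transition state. The forecast of 1.95 Å for O7-C4 was 0.05 Å too long, which counts as a hit. Its final value is an O7-C4 distance of 1.34 Å at the product end of the path.

Along the path the bonds change in one stage. Bond orders are Wiberg bond orders in the IAO basis and charges are IAO charges, at B3LYP-D3(BJ)/def2-SVP. The two new bonds stand at a C9-C2 bond order of 0.23 at the transition state and an O7-C4 bond order of 0.42. The bonds already present in the two partners show a C9-S5 bond order of 1.31, a C2-C4 bond order of 2.14 and an S5-O7 bond order of 1.10. C9-C2 has made 24% of its change in bond order, and O7-C4 has made 37% of its change in bond order. On average the two forming bonds stand at 30% of their change in bond order. On the position of the saddle point along the path, the blind forecast that the transition state would be early holds: this is an early transition state.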